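`O=C(O)c1[c:2]c(N(C[CH:8]=[CH2:6])C(=O)CSc2nc3c([nH]2)cccc3)c(O)cc1`

Question: for the step below, how long is the forming bond at the transition state, and how high does the barrier lie?

C2 is the radical carbon of the benzene ring. One ring neighbour of C2 carries the carboxylic acid group, and the other carries the amide nitrogen. That nitrogen bears the allyl group, with C8 as its inner alkene carbon and C6 as its terminal carbon, and also an acyl arm bearing a benzimidazole thioether. The reaction as drawn is `O=C(O)c1[c:2]c(N(C[CH:8]=[CH2:6])C(=O)CSc2nc3c([nH]2)cccc3)c(O)cc1>>[nH]1c2c(cccc2)nc1SCC(N1c2[c:2](c(C(O)=O)ccc2O)[C@@H:8](C1)[CH2:6])=O`. The drawing shows an attack of an aryl radical on an allyl group that makes a five-membered ring. C8-C2 forms, C6-C8 becomes single, and the product carries its radical on C6.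

The forecaster reasoned that the aryl radical was very reactive and unstabilized. It expected the swap of an alkene pi bond for a new carbon-carbon bond to be strongly exothermic, and it reasoned that the transition state should be early. The forecaster thought the tether would hold the alkene close to the radical. Freezing the rotations about the nitrogen-allyl and nitrogen-aryl bonds should add to the free energy barrier, and a fold of the thioether arm might raise it slightly by stabilising the reactant. The forecaster inferred the length of the forming bond from that early transition state.

How long are the two bonds at C8? The calculation returns C8-C2 of length 2.36 Å in the transition state and C6-C8 measuring 1.34 Å at the saddle point. The guess of 2.30 Å for C8-C2 ended up 0.06 Å too short. The two minima show C6-C8 measuring 1.32 Å at the path's start, alongside C8-C2 measuring 1.53 Å at the product end of the path and C6-C8 measuring 1.49 Å in the path's last minimum.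

For the energies, the zero is the minimum on the reactant side, in gas-phase free energy (low modes treated after Grimme, at 298 K and 1 atm). A neural network potential named OrbMol v2 supplied the energies and geometries. This step has a barrier of 5.3 kcal/mol. The blind guess of 7.0 kcal/mol for the barrier came out 1.7 kcal/mol too high. Overall, the calculation gives a -31.7 kcal/mol reaction energy from one end of the path to the other. The barrier comes from one starting conformer. The potential approximates ωB97M-V/def2-TZVPD.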